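Question: for the step below, what does each level of theory do to the barrier, and how high does the barrier stand at each?

Start with the two reactants. In `FC(F)[CH2:7][OH:3]`, C7 carries a difluoromethyl group, the hydroxyl group O3-H3 and the hydrogen H7. In `c1coc(C[CH:9]=[O:1])c1`, C9 is the carbon of an aldehyde group, with O1 doubly bonded to it, and a methylene group joins C9 to a furan ring. The reaction as drawn is `FC(F)[CH2:7][OH:3].c1coc(C[CH:9]=[O:1])c1>>FC(F)[CH:7]=[O:3].c1coc(C[CH2:9][OH:1])c1`. As drawn, from left to right, this step is an uncatalysed transfer of two hydrogens from an alcohol to a carbonyl group. Read from the drawing, H7 moves from C7 to C9, and H3 moves from O3 to O1. The new bonds are H7-C9 and H3-O1. H7-C7 breaks, and O3-H3 breaks. C7-O3 rises to a double bond, and C9-O1 drops to a single bond. On the right stand `O=CC(F)F`, an aldehyde bearing the difluoromethyl group, and `OCCc1ccco1`, an alcohol with the furan ring still on its methylene group.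

The saddle point of this step and the minima on both sides were optimised at B3LYP-D3(BJ)/def2-SVP, and every other level is a single point on those geometries. Three questions are open. What does going from this level to each other level do to the barrier? How high is the barrier at each level? What reaction energy does each level give? Unless the sentence names something else, read every energy as electronic energy at B3LYP-D3(BJ)/def2-SVP in the gas phase and every barrier as measured from the separated molecules.

The dispersion term comes at the start: at B3LYP-D3(BJ)/def2-SVP, in electronic energy, the D3(BJ) dispersion term lowers the barrier, counted from the separated molecules, by 4.9 kcal/mol. A second basis set comes in next, and going from B3LYP-D3(BJ)/def2-SVP to B3LYP/6-31G(d)//B3LYP-D3(BJ)/def2-SVP, in electronic energy in the gas phase, raises the barrier, counted from the separated molecules, by 7.9 kcal/mol (this shift includes the effect of dropping the dispersion correction). Then comes another functional on the first basis set: going from B3LYP-D3(BJ)/def2-SVP to PBE0-D3(BJ)/def2-SVP//B3LYP-D3(BJ)/def2-SVP, in electronic energy in the gas phase, lowers the barrier, counted from the separated molecules, by 1.9 kcal/mol. Two levels remain, each with a third basis set. For the one, going from B3LYP-D3(BJ)/def2-SVP to M06-2X/def2-TZVP//B3LYP-D3(BJ)/def2-SVP, in electronic energy in the gas phase, raises the barrier, counted from the separated molecules, by 8.0 kcal/mol. For the other, going from B3LYP-D3(BJ)/def2-SVP to ωB97X-D/def2-TZVP//B3LYP-D3(BJ)/def2-SVP, in electronic energy in the gas phase, raises the barrier, counted from the separated molecules, by 7.5 kcal/mol.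

Now the barriers themselves, in the same order of levels. At the start stands a barrier that comes to 22.3 kcal/mol in electronic energy above the separated molecules at B3LYP-D3(BJ)/def2-SVP in the gas phase. Taking the dispersion term away leaves a barrier that comes to 27.2 kcal/mol in electronic energy above the separated molecules at B3LYP/def2-SVP//B3LYP-D3(BJ)/def2-SVP in the gas phase. The second basis set brings a barrier that comes to 30.2 kcal/mol in electronic energy above the separated molecules at B3LYP/6-31G(d)//B3LYP-D3(BJ)/def2-SVP in the gas phase. The other functional on the first basis set gives a barrier that comes to 20.4 kcal/mol in electronic energy above the separated molecules at PBE0-D3(BJ)/def2-SVP//B3LYP-D3(BJ)/def2-SVP in the gas phase. On the third basis set, the calculation arrives at a barrier that comes to 30.3 kcal/mol in electronic energy above the separated molecules at M06-2X/def2-TZVP//B3LYP-D3(BJ)/def2-SVP in the gas phase. The last level gives a barrier that comes to 29.8 kcal/mol in electronic energy above the separated molecules at ωB97X-D/def2-TZVP//B3LYP-D3(BJ)/def2-SVP in the gas phase.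

The reaction energies take that order too. The step carries a reaction energy that comes to 6.1 kcal/mol in electronic energy between the separate, relaxed molecules of the two sides at B3LYP-D3(BJ)/def2-SVP in the gas phase. Beside this stand a reaction energy that comes to 6.4 kcal/mol in electronic energy between the separate, relaxed molecules of the two sides at B3LYP/def2-SVP//B3LYP-D3(BJ)/def2-SVP in the gas phase and a reaction energy that comes to 6.0 kcal/mol in electronic energy between the separate, relaxed molecules of the two sides at B3LYP/6-31G(d)//B3LYP-D3(BJ)/def2-SVP in the gas phase. Another functional brings a reaction energy that comes to 6.6 kcal/mol in electronic energy between the separate, relaxed molecules of the two sides at PBE0-D3(BJ)/def2-SVP//B3LYP-D3(BJ)/def2-SVP in the gas phase. The third basis set closes the series with a reaction energy that comes to 6.5 kcal/mol in electronic energy between the separate, relaxed molecules of the two sides at M06-2X/def2-TZVP//B3LYP-D3(BJ)/def2-SVP in the gas phase and a reaction energy that comes to 5.8 kcal/mol in electronic energy between the separate, relaxed molecules of the two sides at ωB97X-D/def2-TZVP//B3LYP-D3(BJ)/def2-SVP in the gas phase.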